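In `ClC=[C:7]=[O:2].O=[C:8]=[CH:6]Br>>O=[C:8]1[O:2]/[C:7](=C\Cl)[C@@H:6]1Br`, chlorine sits on the carbon next to C7, and bromine sits directly on C6, which also carries one hydrogen. As drawn, from left to right, this step is a [2+2] cycloaddition of two ketenes to a 4-alkylidene beta-lactone (the diketene type).

The left-hand molecule, `[O:2]=[C:7]=CCl`, is chloroketene. Its central carbon, C7, carries two double bonds: one to O2 and one to the carbon that bears chlorine and a hydrogen. The right-hand molecule, `O=[C:8]=[CH:6]Br`, is bromoketene. Its central carbon, C8, likewise carries two double bonds: one to C6 and one to an unlabelled oxygen. Each molecule thus has a cumulated pair of double bonds, and the two molecules react at different members of that pair. In chloroketene the reacting double bond is the carbon-oxygen bond C7-O2, and the double bond to the chlorine-bearing carbon remains. In bromoketene the reacting double bond is the carbon-carbon bond C6-C8, and the double bond from C8 to the unlabelled oxygen remains.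

Two bonds form. C6-C7 forms between the bromine-bearing carbon of one molecule and the central carbon of the other, and C8-O2 forms between the central carbon of bromoketene and the oxygen of chloroketene. In the same step, C7-O2 drops to a single bond and C6-C8 drops to a single bond. The product, `O=[C:8]1[O:2]/[C:7](=C\Cl)[C@@H:6]1Br`, holds a new four-membered ring of C6, C7, O2 and C8. In it, C8 bears the carbonyl oxygen, C7 bears an exocyclic double bond to the chlorine-bearing carbon, and C6 bears bromine and hydrogen, with a defined configuration drawn at C6 and at the exocyclic double bond.

Counted from the separated molecules; in this class two molecules meet at the saddle point; all at B3LYP-D3(BJ)/def2-SVP, geometries and harmonic frequencies too, as ideal gases at 298.15 K and 1 atm each. Added here are the changes in zero-point energy and thermal enthalpy and the entropy term, which is minus the temperature times the change in entropy. A correction of +13.0 kcal/mol leads from 11.2 kcal/mol in electronic energy to 24.2 kcal/mol in free energy. The entropy term alone comes to +12.5 kcal/mol: at the saddle point two molecules move as one unit, and free motion has turned into vibration. Four in five of 272 counted reactions of the class show a correction from +13.1 kcal/mol to +14.9 kcal/mol, median +14.0 kcal/mol; here it lies under that range. For a further reaction of the class: its electronic barrier plus 14.0 kcal/mol, margin 0.9 kcal/mol: enough in at least four of five counted reactions. Here: 25.2 kcal/mol by the sum, 24.2 kcal/mol by the calculation: 1.0 kcal/mol apart, outside the margin.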